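I take nothing on trust, and I begin with what can be counted off a drawing. Which bonds form, and which break? `C[c:9]1[c:12](O)[c:6](C)[nH][c:4]1O>>C[C:9]1=[C:12](O)[C:6]2(C)N[C:4]12O` is the first reaction. Here C4-C6 forms. Nothing else is made, and nothing is severed.

The starting molecule is a pyrrole: a five-membered ring of four carbons and one nitrogen, the nitrogen bearing a hydrogen. Going round from the nitrogen, C4 bears a hydroxyl group, C9 a methyl group, C12 a hydroxyl group and C6 a methyl group, and C6 is joined to the nitrogen again. C4 and C6 are the two carbons beside the nitrogen, one on either side of it, and at the start they are unbonded to each other. C4-C6 closes across the ring. The result is two small rings that share the new link: a three-membered ring of the nitrogen and two carbons, and a four-membered ring of four carbons. Three further bonds change their order. C4-C9 drops to a single bond, C12-C6 drops to a single bond, and C12-C9 rises to a double bond, the one double bond of the product. I check the two bridging carbons one by one. At the end C4 holds four single bonds: to its hydroxyl oxygen, to the nitrogen, to C9 and to C6. C6 holds four as well: to its methyl carbon, to the nitrogen, to C12 and to C4. Every substituent is where it was. Now the bonds to hydrogen: six in the two methyl groups, two in the hydroxyl groups, one on nitrogen. That makes nine at the start and nine at the end, each joining the same two atoms throughout.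

`Nc1c[cH:5][nH:8][cH:11]1>>NC1=[C-:11][NH2+:8][CH:5]=C1` is the second reaction. Here C11-H11 breaks and N8-H11 forms: one hydrogen, H11, goes from a ring carbon to the ring nitrogen beside it. The starting molecule is again a pyrrole, a five-membered ring of four carbons and one nitrogen, with an amino group as its one substituent. The amino group stands on the carbon next to C11; C11 is joined to N8, and N8 to C5. N8 bears a hydrogen of its own from the start. At the end N8 bears two hydrogens and a formal positive charge, while C11 bears no hydrogen and a formal negative charge. N8-C5 drops to a single bond. The ring stays five-membered, no new ring appears, and the product is drawn with two double bonds and with opposite formal charges on neighbouring atoms. The bonds to hydrogen are two in the amino group, three on ring carbons and one on nitrogen: six at the start. There are six again at the end, but one of them joins a different pair of atoms.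

Set the drawings side by side. Both reactions start from a pyrrole, and both keep every atom in one molecule. The first reaction rebuilds the ring skeleton and leaves its hydrogens alone; the second keeps the skeleton connected as it was and moves a hydrogen. The first ends with every atom formally neutral, the second with two formal charges. The substituents differ too: two methyl and two hydroxyl groups on one ring, a single amino group on the other. Read off the lists of changing bonds, in the second reaction a hydrogen is among the atoms whose bonds form or break, in the first reaction none is; both start from one molecule and end as one.

Each barrier is counted from the minimum at the reactant end of the path; all stand at ωB97M-V/def2-TZVP on geometries from B3LYP-D3(BJ)/def2-SVP in the gas phase. A frequency calculation at B3LYP-D3(BJ)/def2-SVP gives the zero-point and thermal terms; the temperature is 298.15 K. From electronic energy to free energy, the first reaction's barrier in kcal/mol reads 81.9 (electronic energy), 80.8 (zero-point energy added), 79.9 (enthalpy), 81.8 (free energy, harmonic, 1 atm), 81.7 (free energy, low modes after Grimme, 1 M). The barrier of the second reaction, kind by kind, in kcal/mol: 85.1 (electronic energy), 81.8 (with zero-point energy), 81.6 (enthalpy), 81.9 (free energy, harmonic, 1 atm), 81.9 (free energy, low modes after Grimme, 1 M). Moving the standard state from 1 atm to 1 M leaves both free-energy barriers as they are: in each reaction one species goes in and one saddle point comes out. Apart from the standard state, the last step moves the first reaction's barrier by -0.1 and the second's by 0.0 kcal/mol: the low modes' treatment after Grimme.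

Computed for the ring closure and the hydrogen shift side by side, the second reaction's barrier is the higher by 3.2 kcal/mol in electronic energy; in free energy (low modes after Grimme, 1 M) no more than 1.0 kcal/mol lies between the two. Nine bonds to hydrogen that keep their partners stand on one drawing and a migrating hydrogen on the other: adding zero-point energy moves the second reaction's barrier by -3.3 and the first reaction's by -1.1 kcal/mol: the second reaction's step is the lower by 2.2 kcal/mol. Counted stretch by stretch, above 2,500 cm-1 the first reaction has nine modes in the reactant and nine at the saddle point, the second six and five; in both the first count equals the number of bonds to hydrogen atoms. Sorted the same way, of the two zero-point steps the modes above 2,500 cm-1 give -0.7 in the first reaction and -4.9 kcal/mol in the second, 4.2 kcal/mol apart, the lower in the second reaction; all other modes together give -0.4 in the first and +1.6 kcal/mol in the second. Looking beyond these two molecules, as in 79 of 100 pairs of this kind, the reaction with a hydrogen among the atoms whose bonds form or break has the lower zero-point step. In the second reaction the bond to hydrogen that is being broken has lost its stiff stretch at the saddle point: that motion has become the way over the barrier; half a quantum of a stretch near 3,000 cm-1, some 4 kcal/mol, is no longer there to be paid. Now each reaction beside its own relatives: the first reaction's zero-point step, -1.1 kcal/mol, lies between the first and the last tenth of the 5,257 reactions from one molecule with no hydrogen among the atoms whose bonds form or break: median -1.9, first and last tenth -3.3 and -0.8 kcal/mol. For the hydrogen shift, among the 624 reactions from one molecule, where a hydrogen goes from carbon to nitrogen, the zero-point step has a median of -3.9 and its first and last tenth at -4.9 and -3.1 kcal/mol: the second reaction's, -3.3 kcal/mol, lies between these two tenths.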